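In `C/[CH:8]=[N:9]\[C:6](C)=[C:7](/C)N>>C[CH:8]1[N:9]=[C:6](C)[C:7]1(C)N`, a methyl group and a hydrogen sit on C8, a methyl group and an amino group sit on C7, and a further methyl group sits on C6, the carbon next to both N9 and C7, while N9 itself bears no hydrogen. A class here gathers steps in which the same bonds change; in this step a carbon-carbon bond forms, a carbon-nitrogen single bond becomes a double bond, a carbon-carbon double bond becomes a single bond and a carbon-nitrogen double bond becomes a single bond; its fellow members are steps that start from one molecule, from a public data set, recomputed here. Of a structure only the changing bonds, and which of them have an atom in common, decide on membership; 10 non-hydrogen atoms is the largest member's size. The reactant `C/[CH:8]=[N:9]\[C:6](C)=[C:7](/C)N` is an open chain of four non-hydrogen atoms in the order C8, N9, C6, C7, with the double bonds C8-N9 and C6-C7 at its two ends and the single bond C6-N9 in the middle. The two chain ends, C7 and C8, are the atoms that join: the bond C7-C8 forms. In the same step C6-C7 drops to a single bond, C8-N9 drops to a single bond and C6-N9 rises to a double bond. At the saddle point C6, C7, C8 and N9 form a ring of four atoms. The product `C[C:6]1=[N:9][CH:8](C)[C:7]1(C)N` holds a four-membered ring with one double bond in it, C6-N9. In that ring C8 bears its methyl group and hydrogen as a saturated carbon, C7 carries the methyl and amino groups on a saturated carbon with four non-hydrogen neighbours, and C6 bears a methyl group on the doubly bonded carbon. Counted from the minimum at the reactant end of the path: electronic energies, gas phase, geometries from B3LYP-D3(BJ)/def2-SVP throughout. -2.2 kcal/mol: by so much this step's barrier moves from M06-2X/def2-TZVP, 39.2 kcal/mol, to ωB97M-V/def2-TZVP, 37.0 kcal/mol. In its class, 289 steps computed alike, the same change comes to -2.1 kcal/mol in the median and to between -2.8 kcal/mol and -1.5 kcal/mol in eight of ten: this step lies inside that span. Take the barrier at M06-2X/def2-TZVP of a next step computed alike and add the median of its class; the barrier at ωB97M-V/def2-TZVP should lie within 0.7 kcal/mol of that: of the steps counted, eight of ten or more bear that out. With nothing added this step's barriers at M06-2X/def2-TZVP and at ωB97M-V/def2-TZVP lie 2.2 kcal/mol apart; the class's median added gives a sum of 37.1 kcal/mol, 0.1 kcal/mol away: within the allowance. This step belongs to the 289 steps counted.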